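Exam question: follow the reaction `CC(=O)[C:9]#[N+:3][N-:6]C.c1ccc([C:2]#[CH:5])nc1>>CC(=O)[c:9]1[n:3][n:6](C)[cH:5][c:2]1-c1ccccn1` along its path from the reactant end to the product end, and state its barrier and its reaction energy.

Answer: Start with the groups. In `C[N-:6][N+:3]#[C:9]C(C)=O`, C9 carries the acetyl group and is drawn with a triple bond to N3, which bears the formal positive charge. N3 is joined to N6, which bears the formal negative charge and a methyl group. The acetyl group thus sits on one end of the chain C9, N3, N6 and the methyl group on the other. In `[CH:5]#[C:2]c1ccccn1`, C2 and C5 are the two carbons of the triple bond: C2 carries the pyridine ring, attached at the ring carbon next to the ring nitrogen, and C5 carries a hydrogen.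

Two bonds form, C9-C2 and N6-C5. Each of them joins one atom of `C[N-:6][N+:3]#[C:9]C(C)=O` to one atom of `[CH:5]#[C:2]c1ccccn1`. Of the two alkyne carbons, C2 is the one that meets C9, and C5 is the one that meets N6. The drawn product `CC(=O)[c:9]1[n:3][n:6](C)[cH:5][c:2]1-c1ccccn1` holds a ring of five atoms. Read around this ring, the sequence is C9, N3, N6, C5, C2 and back to C9, so the carbons bearing the acetyl group and the pyridine ring stand side by side. C2-C5 and C9-N3, drawn triple on the left, are bonds of this ring on the right. The step drawn here, read from left to right, is a 1,3-dipolar cycloaddition of a nitrile imine to an alkyne.

In this answer, unless the sentence names something else, read every energy as electronic energy at B3LYP-D3(BJ)/def2-SVP in the gas phase and every barrier as measured from the complex of the two partners. Also, by bond order is meant the Wiberg bond order in the IAO basis, by charge the IAO charge.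

With C9 and N6 on one side and C2 and C5 on the other, where on the path does the transition state lie? 22% of the stretch of the path in which the bonds change lies before the transition state. Look at C9-C2 and N6-C5: the point at 22% of the stretch of the path in which the bonds change has an electronic energy at B3LYP-D3(BJ)/def2-SVP in the gas phase of 12.0 kcal/mol above the complex of the two partners, with 2.31 Å for C9-C2 (bond order 0.21), 2.41 Å for N6-C5 (0.20).

How high is the barrier for joining these two molecules? The calculation finds a barrier that comes to 12.0 kcal/mol in electronic energy above the complex of the two partners at B3LYP-D3(BJ)/def2-SVP in the gas phase. Beside it stands a barrier that comes to 13.4 kcal/mol in electronic energy above the complex of the two partners at ωB97M-V/def2-TZVP//B3LYP-D3(BJ)/def2-SVP in the gas phase.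

How far have the two forming bonds come at the transition state? The two forming bonds have made 16% of their change in bond order at the transition state, on average: by that measure (under 40% early, over 60% late) it is early; where it lies on the way, in per cent of the stretch, is another measure.

The path has a single stage. Then C9-C2 and N6-C5 are the bonds to read again: the point at 75% of the stretch of the path in which the bonds change has an electronic energy at B3LYP-D3(BJ)/def2-SVP in the gas phase of 42.8 kcal/mol below the complex of the two partners, with 1.60 Å for C9-C2 (bond order 1.01), 1.80 Å for N6-C5 (0.92). The path goes on beyond the point at 75% of that stretch: the energy there is still 59.2 kcal/mol above the minimum at the product end of the path. The step as drawn has a reaction energy of -102.0 kcal/mol in electronic energy between the minima at the two ends of the path at B3LYP-D3(BJ)/def2-SVP in the gas phase.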